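Which bonds have to be made and broken in the step `C[C@@H:2]1OC[O:5][CH2:7]1>>C[CH2:2]OC[O+:5]=[CH-:7]`? Steps of two public data sets, computed anew, with the same pattern of forming, breaking and order-changing bonds between the same elements make up its class. C2-H7 has to form, while C7-H7 and C2-C7 have to break. The reactant, `C[C@H:2]1[CH2:7][O:5]CO1`, is a dioxolane, a saturated five-membered ring of three carbon atoms and two oxygen atoms, and it bears no formal charge. Going round the ring from C2, the atoms are C2, an unlabelled oxygen, an unlabelled methylene carbon, O5 and C7, and C7 is bonded back to C2. C2 is a stereocentre as drawn: it carries the methyl group, one hydrogen, the unlabelled ring oxygen and C7. C7 is a ring methylene carbon: it carries O5, C2, H7 and another hydrogen without a label. H7 thus shifts between two atoms that are bonded to each other in the reactant. C2-C7 is a ring bond, and it is the bond that breaks; the ring opens there. C7-O5, a single bond in the reactant, rises to a double bond. At the saddle point, C2, H7 and C7 form a ring of three atoms, and C7-O5 lies outside that ring. The bonds to the methyl group, the unlabelled oxygen and the unlabelled methylene carbon stay as drawn. One molecule gives one molecule: the product, `[CH-:7]=[O+:5]CO[CH2:2]C`, is an open chain. In it C2 is the methylene carbon of a new ethyl group on the unlabelled oxygen and bears the former H7, while C7 bears a single hydrogen and a formal negative charge, and O5 a formal positive charge.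
Both barriers are electronic energies in the gas phase, counted from the minimum at the reactant end of the path, on geometries from B3LYP-D3(BJ)/def2-SVP. -0.1 kcal/mol: by so much this step's barrier moves from M06-2X/def2-TZVP, 84.0 kcal/mol, to ωB97M-V/def2-TZVP, 83.9 kcal/mol. In its class, 223 steps computed alike, the same change comes to -0.8 kcal/mol in the median and to between -2.2 kcal/mol and -0.2 kcal/mol in eight of ten: this step lies over the upper end of that span. For a next step of this class computed alike: add the class's median to the barrier at M06-2X/def2-TZVP and allow for 1.4 kcal/mol: in eight of ten or more of these steps the sum lay that near the barrier at ωB97M-V/def2-TZVP. For this step the sum is 83.2 kcal/mol and the barrier at ωB97M-V/def2-TZVP 83.9 kcal/mol: 0.7 kcal/mol apart, within the allowance; the allowance is the longer of the span's two sides, so a step beyond the span's nearer end can still lie within the allowance; taken as it is, the barrier at M06-2X/def2-TZVP misses that at ωB97M-V/def2-TZVP by 0.1 kcal/mol; this step is itself among the 223 steps counted.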